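Let's begin at the atoms that react, and here is the step as drawn: `C[N+:5](C)([CH2:4][CH3:1])[CH-:7][c:9]1ccc(C#N)cc1>>[CH2:1]=[CH2:4].C[N:5](C)[CH2:7][c:9]1ccc(C#N)cc1`. What sits on N5? You find two methyl groups, an ethyl group bound through C4, and C7, four carbons in all, with a formal positive charge on N5. And what sits on C7? You find a formal negative charge, one hydrogen, and C9 of a benzene ring that carries a cyano group para to C9. Where is the beta hydrogen? That is H1, on C1, the end carbon of the ethyl group. The step drawn here, read from left to right, is an alpha',beta elimination of a free ammonium ylide over five centres, the ylide carbon taking the beta hydrogen, giving an alkene and a tertiary amine.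

On the left you have one molecule, the ylide `[CH3:1][CH2:4][N+:5](C)(C)[CH-:7][c:9]1ccc(C#N)cc1`, and on the right you have two. One product is `[CH2:1]=[CH2:4]`, ethene, built from C1 and C4, each of which carries two hydrogens there. The other is `C[N:5](C)[CH2:7][c:9]1ccc(C#N)cc1`, the tertiary amine, in which N5 has no formal charge and C7 carries two hydrogens, the former H1 among them. What is new on the product side? The bond H1-C7 forms, and C1-C4 rises to a double bond. What is gone? H1-C1 breaks, and C4-N5 breaks.

Electronic energies in the gas phase are used throughout; one set of geometries, optimised at B3LYP-D3(BJ)/def2-SVP, serves both levels; a reaction energy is the difference between the separate, relaxed molecules of the two sides. This step's reaction energy is -20.1 kcal/mol at B3LYP-D3(BJ)/def2-SVP and -22.9 kcal/mol at B3LYP-D3(BJ)/def2-TZVP, a shift of -2.8 kcal/mol. Over 35 counted steps of this class, the shift has its median at -2.2 kcal/mol; -3.3 kcal/mol to -1.0 kcal/mol holds eight of ten; this step is among those counted and lies inside that span. As to a further step of the class, the estimate of the reaction energy at B3LYP-D3(BJ)/def2-TZVP is the value at B3LYP-D3(BJ)/def2-SVP less 2.2 kcal/mol, with a margin of 1.2 kcal/mol, that span's farthest reach from its median; the margin is on the shift between the two levels alone, not on how accurate either level is; 1.2 kcal/mol of margin on a median of 2.2 kcal/mol is more than half: what carries to a further step is the direction of the shift more than its size. For this step the rule yields -20.1 kcal/mol less 2.2 kcal/mol, that is -22.3 kcal/mol, against -22.9 kcal/mol at B3LYP-D3(BJ)/def2-TZVP, 0.6 kcal/mol away, inside the margin; the rule aside, 2.8 kcal/mol separates the value at B3LYP-D3(BJ)/def2-SVP from the value at B3LYP-D3(BJ)/def2-TZVP.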